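In `CO[C:7](=[CH2:1])/[CH:9]=[CH:4]/COC/[CH:8]=[CH:3]/OC>>CO[C:7]1=[CH:9][C@@H:4]2COC[C@H:8]2[C@H:3](OC)[CH2:1]1`, a methoxy group sits on C7, within the four-carbon unit C1, C7, C9, C4, and a second methoxy group sits on C3, at one end of the C3-C8 double bond. A tether of three atoms, a methylene, an ether oxygen and a second methylene, links C4 to C8. The two new bonds are C1-C3 and C4-C8. C7-C9 rises to a double bond, and C1-C7, C9-C4 and C3-C8 each drops to a single bond. The product has a six-membered ring fused to a five-membered ring that contains the ether oxygen. The step drawn here, read from left to right, is an intramolecular Diels-Alder reaction. At the saddle point the ring fusion is trans.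

The forecaster reasoned that the methoxy group on C7 made the diene electron-rich. It reasoned that the methoxy group on C3 made the dienophile electron-rich too. Neither frontier orbital gap should then be small. The forecaster expected a barrier above that of an unactivated parent reaction. It reasoned that intramolecular preorganization would offset this only in part. It thought that the short tether would force some twist in the approach of the two termini. The forecaster expected a strongly downhill reaction from two pi bonds becoming two sigma bonds. It reasoned that lost conjugation of the methoxy group on C3 would give part of this back.

What follows is electronic energy at ωB97M-V/def2-TZVP on geometries from B3LYP-D3(BJ)/def2-SVP in the gas phase wherever nothing else is named, with each barrier counted from the reactant at its lowest located minimum. The calculation finds a barrier in electronic energy above the reactant at its lowest located minimum at ωB97M-V/def2-TZVP//B3LYP-D3(BJ)/def2-SVP in the gas phase that comes to 35.4 kcal/mol. The blind forecast of 27.0 kcal/mol for the barrier in electronic energy above the reactant at its lowest located minimum at ωB97M-V/def2-TZVP//B3LYP-D3(BJ)/def2-SVP in the gas phase came out 8.4 kcal/mol too low.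

The same saddle point can be quoted in other kinds of energy. The zero-point correction brings a barrier in electronic energy with zero-point energy above the reactant at its lowest located minimum at ωB97M-V/def2-TZVP//B3LYP-D3(BJ)/def2-SVP in the gas phase that comes to 35.7 kcal/mol. Enthalpy brings a barrier in enthalpy above the reactant at its lowest located minimum at ωB97M-V/def2-TZVP//B3LYP-D3(BJ)/def2-SVP in the gas phase that comes to 34.5 kcal/mol. The free energy of activation is the difference in Gibbs free energy between the transition state and the reactant. For this quantity the calculation has a barrier in free energy (harmonic, 1 atm) above the reactant at its lowest located minimum at ωB97M-V/def2-TZVP//B3LYP-D3(BJ)/def2-SVP in the gas phase that comes to 39.0 kcal/mol. Treating the low modes after Grimme brings a barrier in free energy (low modes after Grimme, 1 atm) above the reactant at its lowest located minimum at ωB97M-V/def2-TZVP//B3LYP-D3(BJ)/def2-SVP in the gas phase that comes to 37.7 kcal/mol.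

The next thing to vary is the method. With the saddle point and the minima on both sides kept as optimised at B3LYP-D3(BJ)/def2-SVP, the barrier in electronic energy above the reactant at its lowest located minimum in the gas phase comes to 29.4 kcal/mol at B3LYP-D3(BJ)/def2-SVP, 34.0 kcal/mol at M06-2X/6-311+G(d,p), 26.9 kcal/mol at PBE0-D3(BJ)/def2-SVP, 29.8 kcal/mol at PBE0-D3(BJ)/def2-TZVP and 35.4 kcal/mol at ωB97M-V/def2-TZVP.

Continuum treatment of the medium comes next. Going from the gas phase to the SMD (solvation model based on density) continuum model of acetonitrile at B3LYP-D3(BJ)/def2-SVP, in electronic energy, moves the barrier, counted from the reactant at its lowest located minimum, by 0.3 kcal/mol, which counts as about the same.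

Beyond the saddle point lies the product. The step has a -28.9 kcal/mol reaction energy in electronic energy between the minima at the two ends of the path at ωB97M-V/def2-TZVP//B3LYP-D3(BJ)/def2-SVP in the gas phase. On the reaction energy, the blind forecast of -30.0 kcal/mol for the reaction energy in electronic energy between the separate, relaxed molecules of the two sides at ωB97M-V/def2-TZVP//B3LYP-D3(BJ)/def2-SVP in the gas phase came out 4.1 kcal/mol too high.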